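At the reactant end of the path stand two molecules, and a careful reader asks what each of them really offers. The ketene `C[CH:1]=[C:2]=O` has a methyl group on C1, a double bond from C1 to C2, and a second double bond from C2 to its oxygen. The aldehyde `CC(C)OC[CH:6]=[O:3]` has C6 doubly bonded to O3, and C6 also carries a hydrogen and a methylene group, which leads through an ether oxygen to an isopropyl group. The product, `CC(C)OC[C@H:6]1[C@H:1](C)[C:2](=O)[O:3]1`, contains a four-membered ring with a carbonyl group as one of its members. Comparing the labels settles what has to happen. C1-C6 forms. C2-O3 forms. C1-C2 drops to a single bond, and C6-O3 drops to a single bond. The methyl group and the ether side chain stay where they were drawn.

That much comes from the drawings, and the drawings describe only the two ends. What has to be known about the stretch between them? How high is the barrier? Where on the path does the transition state lie? Is there an intermediate? Do C1-C6 and C2-O3 change together, or one after the other?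

Any answer needs agreed terms. What follows is electronic energy at B3LYP-D3(BJ)/def2-SVP in the gas phase wherever nothing else is named, with each barrier counted from the complex of the two partners. Also, the bond orders are of Wiberg's kind, in the IAO basis.

The place to begin looking is the reactant end of the stretch, and the things to look at are the two gaps that must close, one between C1 and C6, the other between C2 and O3. 2% into the stretch of the path in which the bonds change, the electronic energy at B3LYP-D3(BJ)/def2-SVP in the gas phase stands at 12.5 kcal/mol above the complex of the two partners; C1-C6 is 2.73 Å long (bond order 0.04), C2-O3 is 2.26 Å long (0.08).

Next comes the top of the path, and the height there is the number a sceptic wants to see. The calculation finds a barrier in electronic energy above the complex of the two partners at B3LYP-D3(BJ)/def2-SVP in the gas phase that comes to 24.6 kcal/mol. Does that height rest on one treatment alone? Beside it stands a barrier in electronic energy above the complex of the two partners at ωB97M-V/def2-TZVP//B3LYP-D3(BJ)/def2-SVP in the gas phase that comes to 26.7 kcal/mol.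

Height still leaves position open. Where along the stretch is that summit? The transition state comes at 37% of the stretch of the path in which the bonds change, and judged by how far the bond changes have come, the transition state is early.

Is there a resting place anywhere between the two ends? The path runs in one stage.

That leaves the question of the two new bonds, and each of them needs its own mark on the path. C1-C6 is half changed at 48% of the stretch of the path in which the bonds change, and C2-O3 is half changed at 38% of that stretch.

One end remains to be inspected, the product end of the stretch, with the same two gaps in view. 98% into the stretch of the path in which the bonds change, the electronic energy at B3LYP-D3(BJ)/def2-SVP in the gas phase stands at 8.1 kcal/mol below the complex of the two partners; C1-C6 is 1.63 Å long (bond order 0.93), C2-O3 is 1.38 Å long (0.98).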